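Which bonds must break, and which bond orders must change, in `C[C@@H:9]1[C:4](C2CC2)=[CH:1][CH2:8][S:6]1(=O)=O>>C/[CH:9]=[C:4](\C1CC1)[CH:1]=[CH2:8].O=[S:6]=O`?

The step drawn here, read from left to right, is a cheletropic loss of sulfur dioxide from a 3-sulfolene to a diene.

C9-S6 and C8-S6 are the two bonds that break, and no new bond joins atoms that were apart in the reactant. Both are carbon-sulfur bonds to the same atom, S6, which carries two doubly bonded oxygen atoms and leaves as `O=[S:6]=O`. The reactant `C[C@@H:9]1[C:4](C2CC2)=[CH:1][CH2:8][S:6]1(=O)=O` is a five-membered ring of S6, C9, C4, C1 and C8. C9 is a stereocentre bearing a methyl group and one hydrogen, and C8 is a methylene carbon bearing two hydrogens. C4 bears a cyclopropyl group and C1 bears one hydrogen; these two carbons share the double bond of the ring. C4-C1 drops to a single bond. C9-C4 rises to a double bond, and C1-C8 rises to a double bond. The organic product is the open-chain diene `C=C/C(=C/C)C1CC1`.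

No structure was relaxed in a solvent model: each such model acts on the gas-phase geometries as they are; one level serves throughout, B3LYP-D3(BJ)/def2-SVP, and the energies are electronic; barriers are heights above the reactant at its lowest located minimum. For this step a barrier of 18.2 kcal/mol in the gas phase stands beside one of 19.1 kcal/mol in a conductor-like polarizable continuum model of toluene: a change of +0.9 kcal/mol. In the class as counted, 494 steps, the median shift of the barrier is +0.7 kcal/mol; eight of ten lie between +0.1 kcal/mol and +1.2 kcal/mol; this step is one of the counted; it lies within that span. Where a further step of this class comes in, add 0.7 kcal/mol to the value in the gas phase, and the result estimates that step's barrier in the conductor-like model of toluene, in most cases within 0.6 kcal/mol (so far does the span reach from its median); the margin tells how well the one medium's barrier can stand in for the other's, nothing on the continuum model's accuracy; the margin of this class is larger than half of its median shift (0.6 kcal/mol against 0.7 kcal/mol): in eight of ten counted steps the barrier shifts the same way, by +0.1 kcal/mol at one end and +1.2 kcal/mol at the other. With this step's own numbers the rule reads 18.2 kcal/mol plus 0.7 kcal/mol, or 18.9 kcal/mol; computed in the conductor-like model of toluene, the barrier is 19.1 kcal/mol; the gap, 0.2 kcal/mol, lies inside the margin; the barrier in the gas phase, left as it is, lies 0.9 kcal/mol from the value computed in the conductor-like model of toluene.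

How often such an estimate holds was counted on some computed cases of the class; for further cases it may hold less often.

With the geometries unchanged, a better level, ωB97M-V/def2-TZVP, gives this step a gas-phase barrier of 32.9 kcal/mol.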